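How far apart are the two computed barriers of this step, and what should I allow for on a next step of its kind?

Let us start with what is drawn at the reacting atoms, in this reaction: `C/[CH:4]=[CH:1]/CCC/[CH:5]=[CH:3]/[C:6](C(F)(F)F)=[CH2:7]>>C[C@@H:4]1[CH2:7][C:6](C(F)(F)F)=[CH:3][C@@H:5]2CCC[C@H:1]21`. The step drawn here, read from left to right, is an intramolecular Diels-Alder reaction.

The reactant is one open chain, and a tether of three methylene groups divides it into two parts. On one side of the tether lies the double bond C4-C1. C4 carries a methyl group and one hydrogen, while C1 carries one hydrogen and the tether. On the other side, the tether ends at C5, which carries one hydrogen and is double-bonded to C3. C3 also carries one hydrogen and is joined by a single bond to C6. C6 bears the trifluoromethyl group and is double-bonded to C7, a methylene end. The four carbons C5, C3, C6 and C7 make up the diene, and C4 and C1 are the alkene that meets it.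

Two bonds form. C7-C4 joins the methylene end to the carbon bearing the methyl group, and C5-C1 joins the two carbons that carry the tether. C6-C3 rises to a double bond. C7-C6, C3-C5 and C4-C1 each drop to a single bond.

New in the product is a six-membered carbon ring, and it shares one bond with a five-membered ring closed through the tether. The lone double bond of the product is C6-C3, with the trifluoromethyl group on C6, and C4, C5 and C1 are drawn as stereocentres.

On geometries from B3LYP-D3(BJ)/def2-SVP throughout: electronic energies in the gas phase, with barriers from the reactant at its lowest located minimum. The barrier of this step: 30.2 kcal/mol at B3LYP/def2-SVP; 21.7 kcal/mol at B3LYP-D3(BJ)/def2-SVP; the move, -8.5 kcal/mol. Of its class 329 steps are computed alike: for them that move has a median of -7.3 kcal/mol, and eight of ten lie between -9.0 kcal/mol and -4.6 kcal/mol: this step lies inside that span. In eight of ten or more of these steps the class's median, added to the barrier at B3LYP/def2-SVP, gave the barrier at B3LYP-D3(BJ)/def2-SVP to within 2.7 kcal/mol: on a next step of the class computed alike allow for that much. For this step too the sum came within the allowance: 22.9 kcal/mol, 1.2 kcal/mol from its barrier at B3LYP-D3(BJ)/def2-SVP.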